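`O=[C:9]=[CH:5]Br.CC(C)(C)[CH:8]=[O:7]`

Bromine and a hydrogen sit on C5, the terminal carbon of the ketene `O=[C:9]=[CH:5]Br`, and a double bond joins C5 to C9, the central carbon, which holds the ketene's carbonyl oxygen by another double bond. In the aldehyde `CC(C)(C)[CH:8]=[O:7]`, C8 bears a hydrogen and a tert-butyl group, three methyl groups on one quaternary carbon, and a double bond joins C8 to O7. The reaction as drawn is `O=[C:9]=[CH:5]Br.CC(C)(C)[CH:8]=[O:7]>>CC(C)(C)[C@@H:8]1[C@H:5](Br)[C:9](=O)[O:7]1`. As drawn, from left to right, this step is a [2+2] cycloaddition of a ketene with a carbonyl compound to a beta-lactone.

The ketene brings two adjacent reacting carbons, C5 and C9; the aldehyde brings a reacting carbon and its oxygen, C8 and O7. Neither reactant contains a ring, and neither carries a formal charge. Every atom of both reactants reappears in the product. The new bond C5-C8 forms between the bromine-bearing carbon of the ketene and the carbonyl carbon of the aldehyde. The new bond C9-O7 forms between the central carbon of the ketene and the aldehyde oxygen. C5-C9 drops to a single bond, and C8-O7 drops to a single bond. The carbon-bromine bond, the tert-butyl group and the hydrogens on C5 and C8 stay in place, and the double bond from C9 to its carbonyl oxygen stays as drawn. Two bonds form, and none breaks. The product `CC(C)(C)[C@H:8]1[O:7][C:9](=O)[C@H:5]1Br` contains a four-membered ring of three carbons and one oxygen. In it, C9 bears the carbonyl oxygen and the ring oxygen O7, and C5 and C8 are stereocentres, C5 with bromine and C8 with the tert-butyl group.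

B3LYP-D3(BJ)/def2-SVP for energies, geometries and harmonic frequencies alike, ideal gases at 298.15 K and 1 atm each; in this class two molecules meet at the saddle point, and barriers count from the separated molecules. Added here are the changes in zero-point energy and thermal enthalpy and the entropy term, which is minus the temperature times the change in entropy. This reaction's barrier: 20.6 kcal/mol in electronic energy, 36.1 kcal/mol in free energy; the correction is +15.5 kcal/mol. The entropy term alone comes to +14.3 kcal/mol: at the saddle point two molecules move as one unit, and free motion has turned into vibration. 380 reactions counted for the class: a median correction of +14.2 kcal/mol, four in five between +13.6 kcal/mol and +15.1 kcal/mol; here it lies over that range. Adding 14.2 kcal/mol to the electronic barrier of each of these reactions gave the one in free energy to within 0.9 kcal/mol in at least four cases in five: the margin to keep. 20.6 kcal/mol plus 14.2 kcal/mol makes 34.8 kcal/mol; computed: 36.1 kcal/mol; the gap, 1.3 kcal/mol, lies outside the margin.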